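The reactant is `[H]/N=C1/[CH-:7][N:6](O)[N+:8]1=C`. It is drawn as a four-membered ring made of the imine-bearing carbon, C7, N6 and N8. C7 is a ring carbon with one hydrogen and a formal negative charge. N6, next to it, carries a hydroxyl group. N8 carries a formal positive charge and an exocyclic methylene group, joined to it by a double bond. The remaining ring carbon, which links C7 and N8, bears an exocyclic imine with a hydrogen on its nitrogen.

The product is `[H]/N=C(/[CH:7]=[N:6]/O)[N:8]=C`, an open chain. The ring is gone, and both formal charges are gone with it. Comparing the two drawings, N6-N8 breaks, and C7-N6 rises to a double bond. N6 keeps its hydroxyl group and N8 keeps its methylene group, and the imine carbon now holds the two arms of the chain.

Three questions are open. How high is the barrier to opening this ring? Where on the path does the transition state lie? And does the change of the bonds come in one go or in separate phases?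

Two conventions are needed for the answers. On words, by bond order is meant the Wiberg bond order in the IAO basis, by charge the IAO charge. On numbers, energies are given in electronic energy at B3LYP-D3(BJ)/def2-SVP in the gas phase, unless something else is named, and a barrier is counted from the minimum at the reactant end of the path.

The shape of the path comes to be settled at once: along the path the bonds change in one stage.

Next, the place of the saddle point. In the calculation, the transition state comes at 17% of the stretch of the path in which the bonds change. Judged by how far the bond changes have come, the transition state is early.

How much energy does it take to get there? The ring opening has a 3.2 kcal/mol barrier in electronic energy above the minimum at the reactant end of the path at B3LYP-D3(BJ)/def2-SVP in the gas phase. On the same geometries, a second method yields a 5.6 kcal/mol barrier in electronic energy above the minimum at the reactant end of the path at ωB97M-V/def2-TZVP//B3LYP-D3(BJ)/def2-SVP in the gas phase.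

Now the path itself, followed from the reactant end. The thing to watch is the distance between the two ring nitrogens, the one with the hydroxyl group and the one with the methylene group, along with the bond order that goes with it and the energy at that place. A point just beyond the saddle point serves as the opening view: 24% into the stretch of the path in which the bonds change, the electronic energy at B3LYP-D3(BJ)/def2-SVP in the gas phase stands at 2.7 kcal/mol above the minimum at the reactant end of the path; N6-N8 is 1.69 Å long (bond order 0.67).

Where does the nitrogen-nitrogen bond cross the middle of its change? According to the computed bond orders, N6-N8 reaches half of its change at 37% of the stretch of the path in which the bonds change.

What remains is the product end of the stretch. There the questions are how wide the gap between the two nitrogens has become, what is left of the bond order between them, and where the energy of the open chain stands relative to the ring. At that end, 100% into the stretch of the path in which the bonds change, the electronic energy at B3LYP-D3(BJ)/def2-SVP in the gas phase stands at 41.0 kcal/mol below the minimum at the reactant end of the path; N6-N8 is 2.26 Å long (bond order 0.05).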